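In `[CH2:8]=[CH:5][C@H:3]([O:7][C:6]#[N:2])C(=O)OCC`, the stereogenic carbon C3 carries four different substituents: a hydrogen, the ethyl ester group, joined through its carbonyl carbon, the oxygen O7, and a vinyl group, joined through C5. O7 in turn bears a cyano group, made up of C6 and N2, with a triple bond between those two atoms. C5 has one hydrogen and is double-bonded to C8, a methylene end with no further substituent. The ethyl ester group therefore sits directly on one of the reacting carbons, while none of its own bonds changes in the reaction.

The atoms N2, C6, O7, C3, C5 and C8 form a ring of six atoms at the transition state. In this single step, a new bond N2-C8 forms between the nitrogen of the cyano group and the methylene end, and O7-C3 breaks, detaching the oxygen from the carbon that bears the ester. Around the ring, C6-O7 rises to a double bond and C3-C5 rises to a double bond, while C5-C8 drops to a single bond and N2-C6 goes from a triple to a double bond.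

The product, `CCOC(=O)/[CH:3]=[CH:5]\[CH2:8][N:2]=[C:6]=[O:7]`, is an isocyanate. C8 is still a methylene group, now bonded to N2, and C6 stands between N2 and the terminal oxygen O7. The ethyl ester group stays on C3, which keeps one hydrogen and is now an alkene carbon, no longer stereogenic. C5 also keeps its hydrogen and links the new alkene to C8. The ester and the isocyanate group therefore stand at opposite ends of a chain of three carbons.

This reaction's class has a card, which rests on 48 reactions of our own computing; each is, as drawn, a [3,3]-sigmatropic rearrangement of an allylic cyanate or thiocyanate to an isocyanate or isothiocyanate, and has a path that joins its two ends; all of them are computed here along the path that forms the new stereogenic double bond in the (Z) form, and start from an allyl cyanate or allyl thiocyanate. A barrier counts from the minimum at the reactant end of the path; all energies are electronic, at ωB97M-V/def2-TZVP//B3LYP-D3(BJ)/def2-SVP in the gas phase. The card's barriers have a median of 17.6 kcal/mol; eight of ten lie between 14.2 kcal/mol and 19.8 kcal/mol. With each member left out in turn, the median of the others misses its barrier by 2.0 kcal/mol on the mean and comes within two kcal/mol for 67% of them. Made without this reaction, the estimate is 17.6 kcal/mol. The calculation gives a barrier of 17.6 kcal/mol. This barrier lies inside the span in which eight of ten of the card's barriers lie. The estimate came out exactly right, to the tenth; the card's mean error is 2.0 kcal/mol. At the saddle point, N2-C8: between 2.40 Å and 2.65 Å in eight of ten of the card's reactions, 2.56 Å by the card's estimate, 2.53 Å in the calculation; O7-C3: between 1.97 Å and 2.13 Å in eight of ten of the card's reactions, 2.05 Å by the card's estimate, 1.96 Å in the calculation. The saddle point is early, judged by how far the bond changes have come.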